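Study notes, one ring fragmentation, forecast against calculation. The forecaster saw the structures, the bonds that change, the level and the medium. It saw no energy, no length, no bond order and no charge from the calculation.

The step as drawn: `O=[c:8]1[o:2][c:3](-c2c(F)c(F)c(F)c(F)c2F)[n:7][s:9]1>>O=[C:8]=[O:2].Fc1c(F)c(F)c([C:3]#[N+:7][S-:9])c(F)c1F`.

The left side has a five-membered ring. O2 sits between C3 and C8 in that ring, and S9 sits between N7 and C8. C8 also bears an exocyclic oxygen, drawn double. C3 bears the pentafluorophenyl group, whose five fluorines stay in place on both sides. Two ring bonds break, C3-O2 and S9-C8, and no new bond appears between atoms that were apart. C8 and O2 leave with the exocyclic oxygen as carbon dioxide. On the right C3 and N7 are drawn with a triple bond, N7 carries a formal plus charge, and S9 carries a formal minus charge.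

The step drawn here, read from left to right, is a loss of carbon dioxide from a 1,3,4-oxathiazol-2-one to a nitrile sulfide.

The forecaster reasoned that the pentafluorophenyl group would pull on electrons and would conjugate only weakly. It expected that group to be unable to donate into the ring to help loosen C3-O2. The forecaster concluded that the group should bring no marked acceleration to the barrier. The forecaster judged that the two bonds should break out of step. The forecaster reasoned that S9-C8 should be the weaker and longer bond. It expected that bond to be well advanced at the transition state. It expected C3-O2 to be stronger and shorter, and it expected that bond to lag with a smaller stretch. The forecaster assumed that both bonds would be partly broken at that point. It expected the nitrile part to be only partly formed, and it concluded that the transition state would sit in the middle of the path.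

My plan for these notes: energies, then the two lengths, then the position of the transition state.

Energies now. Unless something else is named, an energy here is a free energy (low modes after Grimme, 1 atm) at B3LYP-D3(BJ)/def2-SVP in the gas phase, and a barrier is counted from the reactant at its lowest located minimum. For the whole step the calculation finds a -3.6 kcal/mol reaction energy in free energy (low modes after Grimme, 1 atm) between the separate, relaxed molecules of the two sides at B3LYP-D3(BJ)/def2-SVP in the gas phase.

Now the climb itself. One figure is a barrier in free energy (low modes after Grimme, 1 atm) above the reactant at its lowest located minimum at PBE0-D3(BJ)/def2-TZVP//B3LYP-D3(BJ)/def2-SVP in the gas phase that comes to 37.3 kcal/mol. Another is a barrier in free energy (low modes after Grimme, 1 atm) above the reactant at its lowest located minimum at M06-2X/6-311+G(d,p)//B3LYP-D3(BJ)/def2-SVP in the gas phase that comes to 36.1 kcal/mol. A third is a barrier in free energy (low modes after Grimme, 1 atm) above the reactant at its lowest located minimum at B3LYP-D3(BJ)/6-31G(d)//B3LYP-D3(BJ)/def2-SVP in the gas phase that comes to 31.2 kcal/mol. Last comes a barrier in free energy (low modes after Grimme, 1 atm) above the reactant at its lowest located minimum at B3LYP-D3(BJ)/def2-SVP in the gas phase that comes to 30.5 kcal/mol. The blind forecast of 33.0 kcal/mol for the barrier in free energy (low modes after Grimme, 1 atm) above the reactant at its lowest located minimum at B3LYP-D3(BJ)/def2-SVP in the gas phase lies 2.5 kcal/mol over the calculated value.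

Surroundings next, in two steps. Going from the gas phase to the SMD (solvation model based on density) continuum model of acetonitrile at B3LYP-D3(BJ)/def2-SVP, in electronic energy, lowers the barrier, counted from the reactant at its lowest located minimum, by 1.5 kcal/mol. Going from the gas phase to the SMD (solvation model based on density) continuum model of toluene at B3LYP-D3(BJ)/def2-SVP, in electronic energy, moves the barrier, counted from the reactant at its lowest located minimum, by 0.8 kcal/mol, which counts as about the same.

Back to the geometry, one breaking bond at a time. The optimised structures put C3-O2 at 1.36 Å at the reactant end of the path and C3-O2 at 2.01 Å at the transition state. The forecast of 1.95 Å for C3-O2 is 0.06 Å shorter than the calculated value and counts as a hit. Next comes S9-C8 at 1.80 Å at the reactant end of the path, with S9-C8 at 2.20 Å at the transition state. The forecast of 2.40 Å for S9-C8 is 0.20 Å longer than the calculated value.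

From lengths to electrons. Bond orders are Wiberg bond orders in the IAO basis and charges are IAO charges. The bond order of S9-C8 at the transition state, 0.52, is larger than that of C3-O2, 0.29. Elsewhere in the ring there is a C3-N7 bond order of 2.21 at the transition state, beside a C8-O2 bond order of 1.53.

Now the charges, each atom at the reactant beside the transition state. The carbon that leaves in carbon dioxide has a charge of 0.37 e on C8 at the reactant end of the path, then a charge of 0.51 e on C8 at the transition state. Its ring oxygen holds a charge of -0.29 e on O2 at the reactant end of the path, then a charge of -0.42 e on O2 at the transition state. At the sulfur end sits a charge of 0.36 e on S9 at the reactant end of the path, then a charge of 0.12 e on S9 at the transition state. The carbon bearing the aryl group has a charge of 0.32 e on C3 at the reactant end of the path, then a charge of 0.27 e on C3 at the transition state.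

Last question: how far along is the saddle point? C3-O2 has covered 73% of the way to its product bond order, and S9-C8 has covered 49% of the way to its product bond order. The two breaking bonds have made 61% of their change in bond order on average, with a synchronicity of 0.81 at the transition state. C3-O2 is further along than S9-C8 at the transition state. The blind forecast that C3-O2 would lag with a smaller stretch does not hold. The path has a single stage. The blind forecast that the transition state would be central does not hold: the saddle point is late. On the same geometries the more reliable ωB97M-V/def2-TZVP gives this step a reaction energy of +5.8 kcal/mol in free energy. In free energy the step is therefore uphill, not downhill. For steps of this kind ωB97M-V/def2-TZVP puts the barrier about 3 kcal/mol higher than M06-2X/6-311+G(d,p) does.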